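Bonds to make in `Clc1cccc([N:8]=[N+:5]=[N-:7])c1.CS(=O)(=O)[C:3]#[N:2]>>CS(=O)(=O)[c:3]1[n:8](-c2cccc(Cl)c2)[n:5][n:7][n:2]1`: N8-C3 and N7-N2. Bonds to break outright: none, as drawn.

As drawn, from left to right, this step is a 1,3-dipolar cycloaddition of an organic azide to a cyano group.

The azide, `[N-:7]=[N+:5]=[N:8]c1cccc(Cl)c1`, is a benzene ring carrying a chain of three nitrogens, drawn with double bonds along its length. N8 is the nitrogen attached to the ring, N5 is the middle nitrogen with the formal plus charge, and N7 is the terminal nitrogen with the formal minus charge. The benzene ring also bears a chlorine, meta to the carbon carrying N8. The other molecule, `CS(=O)(=O)[C:3]#[N:2]`, is methanesulfonyl cyanide. C3 is the cyano carbon, triple-bonded to N2, and its other bond goes to the sulfur of the sulfonyl group, which bears a methyl group and two oxygens.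

The two new bonds join the ends of the azide chain to the ends of the cyano group: N8, the nitrogen bearing the aryl group, bonds to C3, and N7, the terminal nitrogen, bonds to N2. Three existing bonds change in the drawing with no break: N5-N7 and N5-N8 are double bonds in the azide and aromatic ring bonds in the product, and C3-N2 is a triple bond in the cyanide and an aromatic ring bond in the product.

New in `CS(=O)(=O)[c:3]1[n:2][n:7][n:5][n:8]1-c1cccc(Cl)c1` is a five-membered ring of one carbon and four nitrogens. C3 now bears the sulfonyl group, N8 bears the chlorophenyl group, and N7 and N2 carry no substituent outside the ring.

In the steps of this class two molecules meet at the saddle point; either barrier is a height above the separated molecules; energies, harmonic frequencies and geometries are from B3LYP-D3(BJ)/def2-SVP, each gas ideal, 1 atm, 298.15 K.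

A free energy of activation holds more than the electronic barrier: the changes in zero-point energy and thermal enthalpy, and the entropy change times minus the temperature.

A correction of +13.9 kcal/mol leads from this step's barrier of 9.5 kcal/mol in electronic energy to 23.4 kcal/mol in free energy.

At the saddle point the two partners travel and tumble as one body; the free motion that is lost shows in the entropy term, +13.4 kcal/mol by itself.

In the 31 steps counted for this class the median correction is +13.6 kcal/mol, four in five from +12.8 kcal/mol to +14.3 kcal/mol; this step's correction lies inside that range.

A margin of 0.8 kcal/mol around the electronic barrier plus 13.6 kcal/mol took in at least four in five of these steps: keep it for a further step.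

On this step the rule predicts 23.1 kcal/mol, the calculation finds 23.4 kcal/mol, 0.3 kcal/mol away, inside the margin. B3LYP-D3(BJ)/def2-SVP puts this step's electronic barrier too low: on the same geometries ωB97M-V/def2-TZVP gives 17.6 kcal/mol.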